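How does this ring part with its two hydrogens, and how high is the climb on the way?

Look first at what sits where on the ring: `C[C:9]1=[C:6](c2ccc(C#N)cc2)[CH2:8][CH:3]=[CH:4][CH2:1]1>>C[c:9]1[c:6](-c2ccc(C#N)cc2)[cH:8][cH:3][cH:4][cH:1]1.[H][H]`. The six-membered ring carries H8 on C8 and H1 on C1. C8 stands next to C6, which bears the cyanophenyl group, and C1 stands next to C9, which bears the methyl group. C6 and C9 share one ring double bond, and C3 and C4 share the other. As drawn, from left to right, this step is a loss of dihydrogen from a cyclohexa-1,4-diene to an arene. As drawn, H8-H1 forms, while H8-C8 and C1-H1 break.

From the structures one would expect H8-C8 and C1-H1 to stretch in one motion while H8-H1 forms, with no intermediate and no separate stages. The forecaster reasoned that both of those bonds would have to be well broken before the new bond would be worth much. The forecaster argued that the cyano-bearing aryl group should lower the barrier slightly through conjugation, and that the methyl group would be nearly neutral. The forecaster judged the difference between the surroundings of C1 and C8 to be small, so the two bonds should stretch in unison. The transition state would sit midway between reactant and product.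

For the numbers to come, energies are given in electronic energy at B3LYP-D3(BJ)/def2-SVP in the gas phase, unless something else is named, and a barrier is counted from the minimum at the reactant end of the path. Likewise, bond orders are Wiberg bond orders in the IAO basis and charges are IAO charges.

Where does the transition state lie? The transition state lies at 36% of the stretch of the path in which the bonds change. The blind forecast that the transition state would be central holds: judged by how far the bond changes have come, the transition state is central.

How high does it stand? The calculation gives a barrier of 45.6 kcal/mol in electronic energy above the minimum at the reactant end of the path at B3LYP-D3(BJ)/def2-SVP in the gas phase. Beside that comes a barrier of 49.7 kcal/mol in electronic energy above the minimum at the reactant end of the path at ωB97M-V/def2-TZVP//B3LYP-D3(BJ)/def2-SVP in the gas phase. The blind forecast of 43.0 kcal/mol for the barrier in electronic energy above the minimum at the reactant end of the path at B3LYP-D3(BJ)/def2-SVP in the gas phase came out 2.6 kcal/mol too low.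

What shape does the path have? The blind forecast that the path would run in one stage holds: the path runs in one stage.

Do C1-H1 and H8-C8 move one after the other? Along the path C1-H1 and H8-C8 change together. The blind forecast that the two bonds would change together along the path is left without a verdict here.

Now put H8-H1, H8-C8 and C1-H1 side by side in the calculation: at 51% of the stretch of the path in which the bonds change the electronic energy at B3LYP-D3(BJ)/def2-SVP in the gas phase is 42.4 kcal/mol above the minimum at the reactant end of the path, with H8-H1 at 0.89 Å (bond order 0.66), H8-C8 at 1.67 Å (0.25), C1-H1 at 1.67 Å (0.25). Then stay with the same three bonds: at 95% of that stretch the energy is 22.0 kcal/mol, with H8-H1 at 0.77 Å (bond order 0.93), H8-C8 at 2.10 Å (0.05), C1-H1 at 2.10 Å (0.05).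

The point at 95% of that stretch is not the path's end: its energy stands 24.4 kcal/mol above the minimum at the product end of the path. The step comes with a -2.4 kcal/mol reaction energy in electronic energy between the minima at the two ends of the path at B3LYP-D3(BJ)/def2-SVP in the gas phase.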